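Take this step, `CC[C:5]#[N+:9][N-:8]C.C/[CH:3]=[N:1]/C>>CC[C:5]1=[N:9][N:8](C)[C@@H:3](C)[N:1]1C`, and start with the bonds: C5-N1 has to form and N8-C3 has to form, while every pair of atoms bonded on the left stays bonded on the right. The step drawn here, read from left to right, is a 1,3-dipolar cycloaddition of a nitrile imine to an imine. In this case, partner A is `CC[C:5]#[N+:9][N-:8]C`, which bears C5, N8 and N9, and partner B is `C/[CH:3]=[N:1]/C`, which bears N1 and C3.

What else can you read off the drawing? C5-N9 is drawn triple on the left and double on the right. N1-C3 is drawn double on the left and drops to a single bond on the right. Now look at the groups. C5 carries an ethyl group, N8 a methyl group, N1 a methyl group, and C3 a methyl group and a hydrogen. In the product, C5, N9, N8, C3 and N1 make up a ring of five atoms.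

That leaves you with some open questions. How far has each new bond come at the transition state? Is there a minimum on the way? And what does the whole step cost?

Go to the saddle point and take a ruler to it: the optimised structure has 2.08 Å for C5-N1 and 2.59 Å for N8-C3 at the transition state. For comparison, the product has C5-N1 measuring 1.40 Å at the product end of the path and N8-C3 measuring 1.46 Å.

Lengths are one measure of progress, and bond orders are another. A word on the convention: the charges are IAO charges and the bond orders are of Wiberg's kind, in the IAO basis, at B3LYP-D3(BJ)/def2-SVP. At the saddle point you find a bond order of 0.29 for C5-N1 at the transition state and a bond order of 0.14 for N8-C3. C5-N1 stands at 26% of its change in bond order, and N8-C3 stands at 14% of its change in bond order. Along the path N8-C3 lags behind C5-N1. And the bonds inside the partners? There the calculation has a bond order of 2.03 for C5-N9 at the transition state, a bond order of 1.73 for N1-C3 and a bond order of 1.41 for N9-N8.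

Where does that place the saddle point between the two ends? This is an early transition state. And the minimum you asked about? The path runs in two stages through a single transition state, with no minimum between them.

Which partner gives electrons? Partner B has given up 0.05 e of charge at the transition state, and partner A has taken up 0.05 e of charge at the transition state.

Now for the energies, and here is the convention: what follows is electronic energy at ωB97M-V/def2-TZVP on geometries from B3LYP-D3(BJ)/def2-SVP in the gas phase wherever nothing else is named, with each barrier counted from the complex of the two partners. What does it cost to bend each partner into shape? The electronic distortion energy of partner A at B3LYP-D3(BJ)/def2-SVP in the gas phase, 12.1 kcal/mol, is larger than that of partner B, 2.2 kcal/mol. Once bent, the two partners meet with an electronic interaction energy of -13.5 kcal/mol between the two distorted partners at the transition state at B3LYP-D3(BJ)/def2-SVP in the gas phase.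

How high is the barrier? The calculation gives a 10.0 kcal/mol barrier in electronic energy above the complex of the two partners at ωB97M-V/def2-TZVP//B3LYP-D3(BJ)/def2-SVP in the gas phase. And where does the step end? The path closes with a -62.0 kcal/mol reaction energy in electronic energy between the minima at the two ends of the path at ωB97M-V/def2-TZVP//B3LYP-D3(BJ)/def2-SVP in the gas phase.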